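Look at the reactant `[CH3:7][n:1]1[cH:8][cH:10][cH:9][c:4]1N` with me, and read it as drawn. You have a five-membered ring of N1, C4, C9, C10 and C8. N1 carries a methyl group, whose carbon is C7, and H7 is one of its hydrogens. C4, a ring neighbour of N1, carries an amino group. Now look at the product `[CH2-:7][N+:1]1=[CH:8][CH:10]=[CH:9][C@H:4]1N`. What has to change? C7-H7 breaks and C4-H7 forms. C4 now has four single bonds, N1 is drawn with a positive formal charge and C7 with a negative one. Which atoms make up the reacting ring? H7, C7, N1 and C4, four atoms.

What would you expect from the drawings alone? The forecaster reasoned that a hydrogen bridging two carbons in so small a ring would have poor overlap and should be costly. It reasoned that the product gives up the ring's delocalisation and separates charge, so the product should lie high above the reactant. From that the forecaster inferred a late saddle point, with H7 expected closer to C4 than to C7. It concluded that the forming bond should be the one further advanced, and that the barrier would be very high.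

The data set of Grambow, Pattanaik and Green reports no path followed down from this saddle point; it checked that the motion of the imaginary mode fits the bonds that change. The saddle point and the energies at B97-D3/def2-mSVP are the set's: electronic energies with zero-point energy in the gas phase, each side as the set optimised it. Ours, at B3LYP-D3(BJ)/def2-SVP on the set's geometries, are the bond orders (Wiberg, IAO basis), the IAO charges and any energy named at that level.

Where does H7 sit at the saddle point? The calculation gives lengths of 1.33 Å for C4-H7 and 1.64 Å for C7-H7 at the transition state. On the forming bond: the forecast of 1.33 Å for C4-H7 is exactly the calculated value and counts as a hit. On the breaking bond: the forecast of 1.48 Å for C7-H7 is 0.16 Å shorter than the calculated value.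

A length is one thing; how far has each bond come in bond order? The calculation finds that C4-H7 has made 57% of its change in bond order, and C7-H7 has made 60% of its change in bond order. On the two changing bonds: the blind forecast that C4-H7 would be further along than C7-H7 at the transition state does not hold: C7-H7 and C4-H7 are about equally far along at the transition state. As for where the saddle point stands between the two sides, the transition state is central.

Does C7 show its coming negative charge? The calculation puts -0.28 e on C7 in the reactant and -0.40 e on C7 at the transition state.

Now the energies. How high is the climb? The calculation gives a barrier above the reactant that comes to 91.7 kcal/mol. On that height: the blind forecast of 78.0 kcal/mol for the barrier lies 13.7 kcal/mol under the calculated value. How do the two sides compare? The calculation gives a reaction energy that comes to 42.0 kcal/mol. And the way back? For it the calculation gives a 49.7 kcal/mol reverse barrier above the product.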